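`C[C:2]1=[C:4](F)[CH2:8][N:7]=[N:6][CH2:5]1>>C[C:2]([C:4](F)=[CH2:8])=[CH2:5].[N:7]#[N:6]`

`C[C:2]1=[C:4](c2ccc(Br)cc2)[CH2:8][N:7]=[N:6][CH2:5]1>>C[C:2]([C:4](c1ccc(Br)cc1)=[CH2:8])=[CH2:5].[N:7]#[N:6]`

The two reactions shown share their class: either one, taken from left to right as drawn, is a retro-Diels-Alder loss of dinitrogen from a 3,6-dihydropyridazine to a diene.

The single change between the two structures is the group on C4: a fluorine atom in the fluoro member, a 4-bromophenyl ring in the 4-bromophenyl member. Each left-hand side is one molecule built on a six-membered ring. That ring runs through C2, C4, C8, N7, N6 and C5 and closes back on C2, with double bonds at C4-C2 and N6-N7. Each right-hand side is two molecules: an open-chain diene and dinitrogen. In both reactions C8-N7 and C5-N6 break, so N6 and N7 hold no bond to carbon on the right-hand side. There, C8-C4 and C2-C5, single bonds on the left-hand side, are double bonds, N6-N7 is a triple bond, and C4-C2 is a single bond. On both sides the changed group stands on C4, which is itself an atom of C8-C4 and C4-C2 and is bonded to C8, one end of a broken bond. The 4-bromophenyl ring is joined to C4 through one ring carbon, with the bromine on the ring carbon opposite.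

Lower means further towards the negative; at 1.0 kcal/mol or less apart, two reaction energies are too close to call; a reaction energy is, for both members, the difference between the separate, relaxed molecules of the two sides, left-hand side subtracted from right-hand side; the reaction energies compared are electronic ones, for the gas phase; reactants and products keep the structures optimised at B3LYP-D3(BJ)/def2-SVP, at whichever level their energy is computed.

The reaction energies at B3LYP/def2-SVP are -36.9 kcal/mol (the fluoro member) and -32.6 kcal/mol (the 4-bromophenyl member): the fluoro member is lower in reaction energy by 4.3 kcal/mol.

At B3LYP-D3(BJ)/def2-SVP the fluoro member shows a reaction energy of -33.4 kcal/mol, the 4-bromophenyl member one of -29.0 kcal/mol: the fluoro member is lower in reaction energy by 4.4 kcal/mol.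

The 4-bromophenyl member's reaction energy less the fluoro member's equals the energy of an exchange on paper, in which the 4-bromophenyl member's reaction runs forwards and the fluoro member's backwards.

As the level changes, the fluoro member's reaction energy shifts by +3.5 kcal/mol, the 4-bromophenyl member's by +3.6 kcal/mol: the difference goes from +4.3 kcal/mol to +4.4 kcal/mol, a change of 0.1 kcal/mol.

In this class, where 315 pairs of 253 reactions are counted, 0.4 kcal/mol is the median size of a difference's change, 4.3 kcal/mol that of a reaction energy's shift; in eight pairs out of ten the change is 0.9 kcal/mol or less; 237 pairs can be ranked at B3LYP/def2-SVP, and at B3LYP-D3(BJ)/def2-SVP the ranking is unchanged in 217, reversed in none and lost, as too close, in 20; that count includes this pair.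

Given a further pair from this class, take the difference at B3LYP-D3(BJ)/def2-SVP to be its value at B3LYP/def2-SVP: within 0.9 kcal/mol of that value eight times out of ten; in 217 of the 237 ranked pairs the lower member stays the same; single reaction energies are shifted at least twice as much, 4.3 kcal/mol against 0.4 kcal/mol in the median; the 0.9 kcal/mol reflects how the differences scatter, not how accurate either level is.

Carried over unchanged, this pair's difference would be off by 0.1 kcal/mol, within the 0.9 kcal/mol allowed; the ranking is the same both times: the fluoro member lies lower at B3LYP/def2-SVP and at B3LYP-D3(BJ)/def2-SVP.

How often such an estimate holds was counted on some computed cases of the class; for further cases it may hold less often.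

On the same geometries the more reliable ωB97M-V/def2-TZVP gives reaction energies of -38.9 kcal/mol for the fluoro member and -34.8 kcal/mol for the 4-bromophenyl member.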